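Student: For the reaction `C1[C@@H]2O[C@H:6]([C:9]#[N:1])[C@H]12>>C1[C@@H]2O[C@H:6]([N+:1]#[C-:9])[C@H]12`, which bonds have to be made and broken, and how high is its barrier?

Tutor: N1-C6 is the bond to be made, and C9-C6 is the bond to be broken. The steps classed with this one are steps that start from one molecule, taken from two public data sets and computed anew; they share one pattern of bonds with it: a carbon-nitrogen bond forms and a carbon-carbon bond breaks. The sorting looks at the changing bonds and at which of them share an atom, at nothing beyond in the molecule; the members hold up to 10 non-hydrogen atoms.

Now take the molecule in front of you. The reactant is a small bicyclic ether with seven non-hydrogen atoms and no formal charges. Its four-membered ring holds the oxygen, C6 and two further carbon atoms, each of which bears one hydrogen. These two carbon atoms are bonded to each other, and both are also bonded to a methylene carbon, which gives a three-membered ring of carbon atoms fused to the four-membered ring along that shared bond. C6 is bonded to the ring oxygen and bears one hydrogen and the cyano group. In that group C9 is the carbon bonded to C6, and N1 is the terminal nitrogen, joined to C9 by a triple bond. Both changing bonds end at C6, the one atom they share, and their other ends, C9 and N1, are bonded to each other. The product has an isocyano group on C6: C6 now bears N1, which carries a formal positive charge, and C9 is the terminal atom, with a formal negative charge.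

In this class one molecule passes through the saddle point; its barriers here are measured from the minimum at the reactant end of the path, at B3LYP-D3(BJ)/def2-SVP, on that level's own geometries and harmonic frequencies, the gas ideal at 1 atm, 298.15 K. A Gibbs free energy of activation adds to the electronic barrier the changes in zero-point energy, thermal enthalpy and, times minus the temperature, entropy. This step's barrier: 60.0 kcal/mol in electronic energy, 57.8 kcal/mol in free energy; the correction is -2.2 kcal/mol. By itself the entropy term is -0.3 kcal/mol: on one molecule's way to the saddle point, translation and nearly all rotation stay as they were. 250 steps of the class are counted: their median correction is -2.0 kcal/mol, and four of five run from -3.3 kcal/mol to -1.3 kcal/mol; this step's correction lies inside that range. With only the electronic barrier of a further step in hand: take off 2.0 kcal/mol, keep 1.3 kcal/mol as margin; at least four of five counted steps lay inside. Here: 60.0 kcal/mol less 2.0 kcal/mol leaves 58.0 kcal/mol, against 57.8 kcal/mol computed: 0.2 kcal/mol apart, inside the margin.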